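Question: how high is the barrier when `C[CH:1]=[N+:9]=[N-:6]` adds to `[CH2:2]=[CH:7]N(C)C` to give `C[C@@H]1N=NC[C@@H]1N(C)C`, and which of its several values is meant?

Start with the groups as drawn. C1 carries a methyl group and is bonded to N9, which is bonded to the terminal N6. C7 carries the dimethylamino group, and C2 is the methylene end of the alkene. C1-C7 forms and N6-C2 forms, so a ring closes. The reacting atoms form a ring of five atoms at the transition state.

The forecaster reasoned that the amino group should push filled-orbital density onto the methylene end of the alkene. It reasoned that the empty orbital of the diazo partner should be weighted toward the terminal nitrogen. The forecaster concluded that this pairing should bring the barrier below that of the unsubstituted parent pair, while contacts between the methyl and the dimethylamino group at the new carbon-carbon bond should keep it from vanishing. For the reaction energy, the forecaster argued that trading two pi bonds for two sigma bonds should release much energy, and that the lost conjugation of the amine lone pair with the alkene should trim the release somewhat.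

A convention is needed now: unless something else is named, an energy here is an electronic energy at ωB97M-V/def2-TZVP on geometries from B3LYP-D3(BJ)/def2-SVP in the gas phase, and a barrier is counted from the separated molecules. The calculation finds a 20.1 kcal/mol barrier in electronic energy above the separated molecules at ωB97M-V/def2-TZVP//B3LYP-D3(BJ)/def2-SVP in the gas phase. On this height, the blind forecast of 14.0 kcal/mol for the barrier in electronic energy above the separated molecules at ωB97M-V/def2-TZVP//B3LYP-D3(BJ)/def2-SVP in the gas phase was 6.1 kcal/mol too low. The two sides of the step are separated by a reaction energy in electronic energy between the separate, relaxed molecules of the two sides at ωB97M-V/def2-TZVP//B3LYP-D3(BJ)/def2-SVP in the gas phase that comes to -34.3 kcal/mol. The blind forecast of -36.0 kcal/mol for the reaction energy in electronic energy between the separate, relaxed molecules of the two sides at ωB97M-V/def2-TZVP//B3LYP-D3(BJ)/def2-SVP in the gas phase was 1.7 kcal/mol too low, which counts as a hit.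

Now the kinds of energy, one at a time. With vibrations at rest included, going from electronic energy to electronic energy with zero-point energy at B3LYP-D3(BJ)/def2-SVP in the gas phase raises the barrier, counted from the separated molecules, by 1.3 kcal/mol. Next, going from electronic energy to enthalpy at B3LYP-D3(BJ)/def2-SVP in the gas phase moves the barrier, counted from the separated molecules, by 0.5 kcal/mol, which counts as about the same. The free energy of activation is the free-energy difference between the saddle point and the starting molecules, thermal and entropic terms included, at a stated standard state. The same saddle point then has a 33.8 kcal/mol barrier in free energy (harmonic, 1 atm) above the separated molecules at ωB97M-V/def2-TZVP//B3LYP-D3(BJ)/def2-SVP in the gas phase. With the other treatment of the soft vibrations it has a 34.5 kcal/mol barrier in free energy (low modes after Grimme, 1 atm) above the separated molecules at ωB97M-V/def2-TZVP//B3LYP-D3(BJ)/def2-SVP in the gas phase. Changing the standard state of the harmonic value gives a 31.9 kcal/mol barrier in free energy (harmonic, 1 M) above the separated molecules at ωB97M-V/def2-TZVP//B3LYP-D3(BJ)/def2-SVP in the gas phase.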